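Question: for the one-step fragmentation `CS[C:3](=[S:5])[O:8][CH2:1][CH:9](C)C>>CS[C:3]([SH:5])=[O:8].C[C:9](C)=[CH2:1]`, how high is the barrier, how long are H9-S5 and C1-O8 at the saddle point, and where along the path does that saddle point lie?

The forecaster could see the drawn structures, the list of bonds that change, and the kind of energy that was asked for. It could see nothing of the calculation itself. The reactant is `CS[C:3](=[S:5])[O:8][CH2:1][CH:9](C)C`. In it a thiocarbonyl carbon, C3, carries a methylthio group, the doubly bonded sulfur S5 and the oxygen O8. O8 is bonded to the methylene carbon C1, and C1 is bonded to C9, which bears two methyl groups and the hydrogen H9. The products are `CS[C:3](=[O:8])[SH:5]` and `[CH2:1]=[C:9](C)C`. Reading one side against the other, H9-S5 forms, while H9-C9 breaks and C1-O8 breaks. In the drawn products C9-C1 rises to a double bond, O8-C3 rises to a double bond, and C3-S5 drops to a single bond. The reacting atoms H9, C9, C1, O8, C3 and S5 form a ring of six atoms at the transition state.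

From this the forecaster reasoned that S5 would act as an internal base that takes H9 from C9 while the alkyl-oxygen bond gives way. It thought that the two methyl groups on C9 should stabilise the developing alkene. It also argued that trading a carbon-sulfur double bond for a carbon-oxygen double bond should help the barrier. Against that, the forecaster judged that cleaving a strong sigma bond to oxygen during a hydrogen transfer should remain costly without any solvent. For the geometry, the forecaster pictured a carbon-oxygen distance stretched well past its equilibrium value, and it expected the new bond from sulfur to hydrogen to be only partly made. With breaking and forming coordinates both partway along, and with an energy change that it thought moderately favourable, the forecaster concluded that the saddle point should be central.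

Now the geometry from the calculation. The bond to oxygen starts as C1-O8 measuring 1.44 Å at the reactant end of the path, and the optimised saddle point has C1-O8 measuring 2.04 Å at the transition state. On this distance, the forecast of 2.00 Å for C1-O8 came out 0.04 Å too short, which counts as a hit. The hydrogen is the next thing to locate. Its old bond goes from H9-C9 measuring 1.10 Å at the reactant end of the path to H9-C9 measuring 1.23 Å at the transition state. Its new partner is S5, and the saddle point shows H9-S5 measuring 1.83 Å, against H9-S5 measuring 1.36 Å at the product end of the path. The blind forecast of 1.75 Å for H9-S5 at the transition state came out 0.08 Å too short, which counts as a hit. The four atoms that carry the departing pair are described by an angle H9-C9-C1-O8 of 10° at the transition state.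

The energy comes next, and a convention is needed for it: barriers are counted from the minimum at the reactant end of the path; unless something else is named they are given in electronic energy with zero-point energy, in the gas phase, at B3LYP-D3(BJ)/def2-TZVP//B3LYP-D3(BJ)/def2-SVP. The climb to the six-membered ring of reacting atoms comes out as a barrier of 33.0 kcal/mol in electronic energy with zero-point energy above the minimum at the reactant end of the path at B3LYP-D3(BJ)/def2-TZVP//B3LYP-D3(BJ)/def2-SVP in the gas phase. For that height, the blind forecast of 34.0 kcal/mol for the barrier in electronic energy with zero-point energy above the minimum at the reactant end of the path at B3LYP-D3(BJ)/def2-TZVP//B3LYP-D3(BJ)/def2-SVP in the gas phase came out 1.0 kcal/mol too high, which counts as a hit. Between the two ends the computed path has a -2.8 kcal/mol reaction energy in electronic energy with zero-point energy between the minima at the two ends of the path at B3LYP-D3(BJ)/def2-TZVP//B3LYP-D3(BJ)/def2-SVP in the gas phase.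

What remains is the place of the saddle point, which is read from how far each bond has changed. A word on the measures: the bond orders are of Wiberg's kind, in the IAO basis and the charges are IAO charges, at B3LYP-D3(BJ)/def2-SVP. Among the two breaking bonds, the bond order of H9-C9 at the transition state, 0.58, is larger than that of C1-O8, 0.35. The forming bond appears as H9-S5 with a bond order of 0.30 at the transition state. Counted as progress, C1-O8 has covered 61% of the way to its product bond order, and H9-C9 has covered 38% of the way to its product bond order. For the new bond to sulfur, H9-S5 has covered 32% of the way to its product bond order. As to the course of the changes, along the path the bonds change in one stage. Over the set, the three forming and breaking bonds have made 44% of their change in bond order on average at the transition state. Concerning the position, the blind forecast that the transition state would be central holds: the saddle point is central.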